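`C/[N:7]=[N+:5](\C)[N-:9]C1CCC1.FC(F)(F)[C:2]#[CH:8]>>C[N:7]1[N:5](C)[N:9](C2CCC2)[CH:8]=[C:2]1C(F)(F)F`

`C/[N:7]=[N+:5](\C)[N-:9]c1ccccc1.FC(F)(F)[C:2]#[CH:8]>>C[N:7]1[N:5](C)[N:9](c2ccccc2)[CH:8]=[C:2]1C(F)(F)F`

The two reactions shown share their class: either one, taken from left to right as drawn, is a 1,3-dipolar cycloaddition of an azimine to an alkyne.

Both reactions use the same alkyne and the same chain of three nitrogens, and those are the parts a synthetic chemist looks at first. On the left-hand side of each reaction stand two separate molecules. The alkyne has a hydrogen on C8 and a trifluoromethyl group on C2. The azimine chain runs N7, N5, N9, with one methyl group on N7 and another on N5. N5 carries a formal positive charge, N9 a formal negative charge.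

The right-hand side of each reaction is a single molecule with no formal charges, built around a ring of five atoms: N7, N5, N9, C8 and C2. Two bonds form, N7-C2 and N9-C8, and they are what closes the ring. No atom loses a neighbour; what is gone is one bond from each multiple link. N7-N5 drops to a single bond, and C2-C8, drawn triple on the left, drops to a double bond.

One group is changed, the group on N9. The cyclobutyl member has a saturated ring of four carbons there; the phenyl member has a benzene ring of six carbons. On the left-hand side this group sits directly on the negatively charged nitrogen. On the right-hand side it sits on ring atom N9, directly on an atom of the new N9-C8 bond.

Two reaction energies within 1.0 kcal/mol of each other are too close to call; otherwise the more negative one is named as the lower; only the kind of energy changes; level and medium stay B3LYP-D3(BJ)/def2-SVP and the gas phase; reactants and products keep the structures optimised at B3LYP-D3(BJ)/def2-SVP, where their harmonic frequencies are computed as well; either member's reaction energy is a difference between the separate, relaxed molecules of the two sides: right-hand side less left-hand side; in the free energies the temperature is 298.15 K and each molecule is an ideal gas at 1 atm; two molecules end as one in both reactions: translation and rotation are given up for vibration, a loss of entropy that the free energy counts and the electronic energy does not.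

In electronic energy the reaction energy of the cyclobutyl member is -63.1 kcal/mol and that of the phenyl member -63.7 kcal/mol; neither is named as the lower, since 0.6 kcal/mol is too close to call.

The cyclobutyl member's reaction energy in free energy amounts to -46.2 kcal/mol, the phenyl member's to -47.5 kcal/mol; the phenyl member's reaction energy is the lower of the two, by 1.3 kcal/mol.

Run the phenyl member's reaction forwards and the cyclobutyl member's backwards, on paper: the energy of that exchange is the phenyl member's reaction energy less the cyclobutyl member's.

On going from electronic energy to free energy the reaction energy of the cyclobutyl member shifts by +16.9 kcal/mol, the one of the phenyl member by +16.2 kcal/mol; with its sign, the difference is -0.6 kcal/mol before and -1.3 kcal/mol after the change, 0.7 kcal/mol apart.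

The count for this class covers 570 pairs built from 377 reactions: the median shift of a reaction energy is 17.1 kcal/mol in size, the median change of a difference 0.7 kcal/mol; eight in ten differences change by 1.3 kcal/mol or less; a lower member is named in electronic energy in 447 pairs; in free energy that member stays lower in 418, gives way in 1, and the call is too close in 28; this pair was itself counted.

For one more pair from the class, no correction is applied: the difference in electronic energy is taken over in free energy, and eight times out of ten that misses by 1.3 kcal/mol or less; of the 447 ranked pairs the ranking survives in 418; the 0.7 kcal/mol of a difference compares with 17.1 kcal/mol for a reaction energy on its own: at least double; the 1.3 kcal/mol reflects how the differences scatter, not how accurate the harmonic treatment is.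

The rule, applied to this pair, misses by 0.7 kcal/mol, within the 1.3 kcal/mol allowed; and a ranking is possible in free energy (the phenyl member lower) but not in electronic energy.

How often such an estimate holds was counted on some computed cases of the class; for further cases it may hold less often.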